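Let us put the step on the board and look at it unhurriedly: `CCN(c1nc(C)cc(N2CCC=C(c3ccccc3C)C2)n1)c1ccc(C(C)C)cc1[S@@:1]([CH2:9][CH:5]=[CH2:8])=[O:6]>>Cc1cc(N2CC(c3c(cccc3)C)=CCC2)nc(N(c2ccc(cc2[S:1][O:6][CH2:8][CH:5]=[CH2:9])C(C)C)CC)n1`.

The forecaster thought of one concerted thermal shift on seeing these structures. In kind, the step is a [2,3]-sigmatropic shift of an allyl sulfoxide.

We read the drawing together. In the reactant, sulfur bears O6, the aryl ring and the allyl group through C9. In the product, S1 is bonded to O6 and O6 to C8. So C9-S1 breaks and C8-O6 forms. S1-O6 turns into a single bond, C5-C9 turns into a double bond, and C8-C5 becomes a single bond.

The forecaster reasoned that the short sulfinyl link should weaken to a single bond. It expected the product to lie uphill of the reactant. The forecaster reasoned that an uphill step should have a transition state leaning toward the product. The weak allylic sulfur-carbon bond should be strongly stretched there. The forming carbon-oxygen bond should remain well above its final length. The forecaster pictured a somewhat polar, allyl-like transition state.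

For the barrier, the forecaster argued that conjugation of the aryl ring with the developing sulfenyl sulfur should give a small stabilisation. It reasoned that the barrier should therefore sit a little below that of simple alkyl sulfoxides. The forecaster judged the distant tetrahydropyridine and tolyl groups to be spectators. The forecaster inferred a free energy barrier from the slow racemisation of allyl aryl sulfoxides. It assumed that the electronic barrier should be close to that value.

Now we turn to the calculation. Behind both geometries and energies stands the neural network potential OrbMol v2. Barriers count from the starting minimum, as gas-phase electronic energy, except where stated.

The calculation finds a barrier of 25.9 kcal/mol. The blind guess of 22.0 kcal/mol for the barrier turned out 3.9 kcal/mol too low. For the overall step we write down a reaction energy of 4.3 kcal/mol between the minima at either end. The path started from a single initial conformer.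

We draw the saddle point bond by bond, and we begin with the bond to sulfur. On the board we have C9-S1 at 1.84 Å at the reactant end, against C9-S1 measuring 2.44 Å at the saddle point. The forecast of 2.35 Å for C9-S1 turned out 0.09 Å too short.

Bond orders are Wiberg's, from GFN2-xTB. For this same bond we note a C9-S1 bond order of 0.34 at the saddle point. Beside it we write an S1-O6 bond order of 1.57, a C5-C9 bond order of 1.52 and a C8-C5 bond order of 1.41.

That leaves the new bond to oxygen. We mark C8-O6 measuring 1.44 Å at the path's product end. Next to it we write a C8-O6 bond order of 0.38 at the saddle, with a C8-O6 separation of 1.98 Å at the transition state. The forecast of 2.10 Å for C8-O6 was 0.12 Å too long. The potential stands in for ωB97M-V with def2-TZVPD. A correction fitted to DFT on related steps lowered the energy of the saddle point by three tenths of a kcal/mol.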